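In `Cl[C:7]#[N+:2][N-:4]c1ccccc1` a chlorine sits on C7 and a phenyl ring on N4, and N2 stands between them and carries no group. The alkene `CCC[CH:5]=[CH2:3]` has a propyl chain on C5 and only hydrogens on C3. The reaction as drawn is `Cl[C:7]#[N+:2][N-:4]c1ccccc1.CCC[CH:5]=[CH2:3]>>CCC[C@@H:5]1[C:7](Cl)=[N:2][N:4](c2ccccc2)[CH2:3]1`: C7-C5 forms, N4-C3 forms, and a five-membered ring closes.

The second member has `COC(=O)[CH:5]=[CH2:3]` as its alkene, and nothing else is changed. The methoxycarbonyl group takes the place of the propyl chain on C5, an atom that gains a bond in the step.

What should such a change do to the barrier? The forecaster reasoned that an ester group conjugated with the double bond would lower the empty orbital of the alkene, and that the filled orbital of the dipole would mix with it more easily. The forecaster thought that a propyl chain would do the opposite, weakly. The forecaster expected the methoxycarbonyl member to have the lower barrier. It guessed a definite size for the gap as well. Energies are given in electronic energy at ωB97M-V/def2-TZVP//B3LYP-D3(BJ)/def2-SVP in the gas phase and a barrier is counted from the separated molecules, unless something else is named. On the direction of the effect, the blind forecast that the methoxycarbonyl member would have the lower barrier holds: the barrier in electronic energy above the separated molecules at ωB97M-V/def2-TZVP//B3LYP-D3(BJ)/def2-SVP in the gas phase for the propyl member, 3.7 kcal/mol, is higher than that for the methoxycarbonyl member, 0.3 kcal/mol. The blind forecast of 4.0 kcal/mol for the gap by which the methoxycarbonyl member would lie below the other, both barriers taken in electronic energy above the separated molecules at ωB97M-V/def2-TZVP//B3LYP-D3(BJ)/def2-SVP in the gas phase, came out 0.6 kcal/mol too large, which counts as a hit. From one member to the other, the barrier in electronic energy above the separated molecules at ωB97M-V/def2-TZVP//B3LYP-D3(BJ)/def2-SVP in the gas phase of the propyl member lies 3.4 kcal/mol above that of the methoxycarbonyl member.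

What do the two transition states look like? The charges are IAO charges and the bond orders are of Wiberg's kind, in the IAO basis, at B3LYP-D3(BJ)/def2-SVP. At each of them the reacting atoms form a ring of five atoms. In the methoxycarbonyl member the arrangement at that point is s-cis: the oxygen of the carbonyl group on C5 lies on the same side of its bond to C5 as the double bond C5-C3. The transition state is early in both members.

How far has each new bond come? The group sits on C5. The bond to ask about next is C7-C5. The two members are about the same in the C7-C5 distance, the charge on C7 and the charge on N4, all at the transition state. N4-C3 forms at the other end of the alkene, on C3. For that bond, N4-C3 at the transition state of the propyl member, 2.55 Å, is longer than that bond at the transition state of the methoxycarbonyl member, 2.39 Å. Taking the two bonds of one member, at the transition state of the methoxycarbonyl member, N4-C3 and C7-C5 are about equally far along.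

Where does the step end? The reaction energy in electronic energy between the separate, relaxed molecules of the two sides at ωB97M-V/def2-TZVP//B3LYP-D3(BJ)/def2-SVP in the gas phase for the propyl member, -77.4 kcal/mol, is lower than that for the methoxycarbonyl member, -73.6 kcal/mol.

What remains is the charge on the two alkene carbons. C5 carries the group, and the calculation has the charge on C5 at the transition state of the methoxycarbonyl member, -0.20 e, is more negative than that at the transition state of the propyl member, -0.12 e. The other carbon of the old double bond is C3. There, the charge on C3 at the transition state of the propyl member, -0.29 e, is more negative than that at the transition state of the methoxycarbonyl member, -0.24 e.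

Does the charge on C3 go along with the barrier in this pair?

In this pair the lower barrier in electronic energy above the separated molecules at ωB97M-V/def2-TZVP//B3LYP-D3(BJ)/def2-SVP in the gas phase goes with the less negative charge on C3 at the transition state.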